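The methoxymethyl member is `COC[CH2:9][OH:3].CC(C)[CH:8]=[O:7]>>COC[CH:9]=[O:3].CC(C)[CH2:8][OH:7]`, and the 4-bromophenyl member is `Brc1ccc([CH2:9][OH:3])cc1.CC(C)[CH:8]=[O:7]>>Brc1ccc([CH:9]=[O:3])cc1.CC(C)[CH2:8][OH:7]`. Taken from left to right as drawn, the one reaction is an uncatalysed transfer of two hydrogens from an alcohol to a carbonyl group and so is the other.

Both members share one partner: the same aldehyde stands on each left-hand side, with C8 double-bonded to O7, and the alcohol with the same carbon skeleton stands on each right-hand side. The other molecule is a primary alcohol on the left, with H9 on C9 and H3 on O3, and an aldehyde on the right, with C9 double-bonded to O3. The right-hand side has two bonds that the left-hand side lacks, H9-C8 and H3-O7. The bonds H9-C9 and O3-H3 are gone. C9-O3 rises to a double bond, and C8-O7 drops to a single bond. The one group that is changed stands on C9, an atom whose bonds change, on both sides of each reaction. In the methoxymethyl member, a methylene carbon lies next to C9, and this carbon separates C9 from the ether oxygen. In the 4-bromophenyl member, a ring carbon lies next to C9, and the bromine stands on the opposite ring carbon. On neither side does this group have a bond to C8 or O7, which belong to the other molecule.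

Reactants and products keep their gas-phase structures, and the solvent model is applied to these in a single-point calculation; two reaction energies within 1.0 kcal/mol of each other are too close to call; otherwise the more negative one is named as the lower; only the medium changes; the reaction energies stay electronic and at B3LYP-D3(BJ)/def2-SVP; both reaction energies are defined alike: the difference between the separate, relaxed molecules of the two sides, with the left-hand side subtracted. In the gas phase, 4.7 kcal/mol is computed as the reaction energy of the methoxymethyl member, -3.5 kcal/mol as that of the 4-bromophenyl member: the 4-bromophenyl member is lower in reaction energy by 8.2 kcal/mol. Taken in a conductor-like polarizable continuum model of toluene, the reaction energy is 4.0 kcal/mol in the methoxymethyl member's case and -3.2 kcal/mol in the 4-bromophenyl member's; the two differ by 7.2 kcal/mol, with the 4-bromophenyl member the lower. Subtracting the methoxymethyl member's reaction energy from the 4-bromophenyl member's gives the energy of a formal exchange: the 4-bromophenyl member's reaction forwards, the methoxymethyl member's backwards. As the medium changes, the methoxymethyl member's reaction energy shifts by -0.7 kcal/mol, the 4-bromophenyl member's by +0.3 kcal/mol; the difference was -8.2 kcal/mol and becomes -7.2 kcal/mol: a change of 1.0 kcal/mol. Within the class (242 counted pairs from 215 reactions), signs aside, the median is 0.5 kcal/mol for a reaction energy's shift and 0.3 kcal/mol for a difference's change, and 0.6 kcal/mol bounds the change in eight pairs out of ten; 153 pairs can be ranked in the gas phase, and in the conductor-like model of toluene the ranking is unchanged in 146, reversed in none and lost, as too close, in 7; this pair is part of that count. If a further pair from the class is to be judged, the difference in the gas phase is kept as the estimate in the conductor-like model of toluene, with 0.6 kcal/mol either way covering eight cases out of ten; in 146 of the 153 ranked pairs the lower member stays the same; single reaction energies are shifted more, but less than twice as much: 0.5 kcal/mol against 0.3 kcal/mol in the median; the accuracy of the continuum model is not what these counts test. For this pair the rule is off by 1.0 kcal/mol, a miss outside the 0.6 kcal/mol that covers eight pairs in ten; the 4-bromophenyl member stays the lower member, in the gas phase and in the conductor-like model of toluene.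

How often such an estimate holds was counted on some computed cases of the class; for further cases it may hold less often.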